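`Clc1ccc([C:1](CCCN2CCCc3ccccc32)=[O:3])cc1.[MnH:7]<-1<-2(<-[C-]#[O+])(<-[C-]#[O+])<-[NH:5](CC[P:6]2(C)C)CC[P:4]1(C)C`

On both sides of the step the manganese keeps its pincer frame, in which N5 carries H5 and ethylene links run from N5 to P4 and to P6, all three donors being bonded to Mn7. The substrate likewise keeps its para-chlorophenyl ring and, at the end of its propyl chain, a tetrahydroquinoline attached through its ring nitrogen. The ketone carbon C1 stands between that aryl ring and that chain, and it bears O3. The change lies at this carbonyl group and at the hydride H7 on Mn7, as the drawing sets out: `Clc1ccc([C:1](CCCN2CCCc3ccccc32)=[O:3])cc1.[MnH:7]<-1<-2(<-[C-]#[O+])(<-[C-]#[O+])<-[NH:5](CC[P:6]2(C)C)CC[P:4]1(C)C>>[Mn+:7]<-1<-2(<-[C-]#[O+])(<-[C-]#[O+])<-[NH:5](CC[P:6]2(C)C)CC[P:4]1(C)C.Clc1ccc([C@@H:1](CCCN2CCCc3ccccc32)[O-:3])cc1`. The step is a hydride transfer from manganese to a carbonyl carbon, which gives an ion pair. In the drawing C1-H7 forms, and Mn7-H7 breaks. The ligands on Mn7 at the start include two carbon monoxide ligands and an amine pincer with two dimethylphosphino arms. The structures and energies stem from the neural network potential OrbMol v2. The two molecules form one complex at the start. This is a single step of the cycle, from a complex taken as formed. In the product form C1 is a stereocentre carrying the aryl ring, the chain, O3 and the former H7, and O3 is an alkoxide oxygen. Though it is not drawn, at the end H7 is still held by Mn7 as well. H5 stays on N5, and at the end it holds O3 in an ion pair, and its own move was not followed.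

The forecaster had the drawing, the kind of step, the method and a note on the starting form, but no number. The forecaster judged the metal centre electron-rich, with strongly donating phosphino arms and an amine set against only the carbon monoxide acceptors, and it took H7 to be quite hydridic. It reasoned that the methyl groups left the approach to the metal open, that the para chlorine made C1 slightly more electrophilic, and that the amino chain had little electronic effect. It named the separation of charge in the gas phase as the main cost, yet expected H5, right beside O3, to build a hydrogen bond as H7 moved and to stabilise both the saddle point and the product. It also reasoned that the vacant site on the cation attracted the alkoxide and kept the ion pair tight, held by strong electrostatics and the contact from H5 to O3. It therefore expected a modest barrier and a mildly uphill result, as the reference minimum already enjoyed a hydrogen-bonded contact. For the saddle point it expected a somewhat product-like geometry, with H7 well stretched from the metal and C1-H7 still long, as metal-to-carbon hydride shifts tended to have extended forming bonds.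

OrbMol v2 was fitted to ωB97M-V/def2-TZVPD; a small network trained at this level on like steps corrected the electronic energies. All three points were treated as singlets. Values are gas-phase electronic energy, measured from the first minimum. The reactant form passes over a 7.5 kcal/mol barrier. The barrier is counted from a single conformer and arrangement of the partners, and a lower one is not ruled out. For the barrier the forecast was 13.0 kcal/mol, 5.5 kcal/mol too high. The second minimum sits 1.5 kcal/mol above the first, which leaves 6.0 kcal/mol for the reverse step. The guess for end minus start, 5.0 kcal/mol, lay 3.5 kcal/mol too high. Zero-point energy is not part of the electronic energies, while a hydrogen moves in this step. The geometry of the saddle point begins with the moving hydrogen. At the transition state C1-H7 is 1.68 Å. The guess of 1.52 Å for C1-H7 in the transition state lay 0.16 Å too short. Mn7-H7 is 1.71 Å at the saddle. For Mn7-H7 at the transition state the guess stood at 1.78 Å, 0.07 Å too long. The amine proton and the carbonyl group come next. At the transition state O3···H5 reads 1.80 Å, and N5-H5 is 1.03 Å at the saddle point. At the saddle point O3-C1 reads 1.25 Å. The pincer donors complete the set. Mn7-N5 is 2.14 Å at the saddle, and Mn7-P6 is 2.25 Å at the saddle point. At the transition state Mn7-P4 stands at 2.27 Å. No bond lengths are given for the start and the end, as too few were checked.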